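Let us start with what sits on each reacting atom. In `[CH:9]#[N+:3][CH2-:1]` the carbon C9 carries one hydrogen and is joined to N3. C1, the other neighbour of N3, is a methylene end. As drawn, N3 bears the formal positive charge and C1 the formal negative charge. In `COc1ccc(C[C:5]#[CH:7])cc1` the terminal carbon C7 carries one hydrogen. Its neighbour C5 carries a methylene group, and that group links the alkyne to a benzene ring with a methoxy group opposite the link.

We write the step out in full: `[CH:9]#[N+:3][CH2-:1].COc1ccc(C[C:5]#[CH:7])cc1>>COc1ccc(C[C:5]2=[CH:7][CH:9]=[N:3][CH2:1]2)cc1`.

As drawn, from left to right, this step is a 1,3-dipolar cycloaddition of a nitrile ylide to an alkyne.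

Two bonds form, C9-C7 and C1-C5. The product `COc1ccc(C[C:5]2=[CH:7][CH:9]=[N:3][CH2:1]2)cc1` has a ring of five atoms: C1, C5, C7, C9 and N3. C5-C7 and N3-C9 are each drawn triple on the left and double on the right.

The saddle point and the minima on both sides are optimised at B3LYP-D3(BJ)/def2-SVP, in the gas phase. Every other level is a single point on those geometries. So we have two questions for the board. How high is this saddle point at the level of its own geometry? And what does each other level give for the same saddle point?

Barriers are counted from the separated molecules; unless something else is named they are given in electronic energy, in the gas phase, at B3LYP-D3(BJ)/def2-SVP. For the first question, the calculation finds a barrier in electronic energy above the separated molecules at B3LYP-D3(BJ)/def2-SVP in the gas phase that comes to 6.3 kcal/mol. From left to right across the whole step, we write down a -93.7 kcal/mol reaction energy in electronic energy between the separate, relaxed molecules of the two sides at B3LYP-D3(BJ)/def2-SVP in the gas phase.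

Now we turn to the single points, and B3LYP/6-31G(d) goes up on the board next. For the saddle point these give a barrier in electronic energy above the separated molecules at B3LYP/6-31G(d)//B3LYP-D3(BJ)/def2-SVP in the gas phase that comes to 11.1 kcal/mol. For the whole step we note a -91.9 kcal/mol reaction energy in electronic energy between the separate, relaxed molecules of the two sides at B3LYP/6-31G(d)//B3LYP-D3(BJ)/def2-SVP in the gas phase. Set against B3LYP-D3(BJ)/def2-SVP, B3LYP/6-31G(d)//B3LYP-D3(BJ)/def2-SVP raises the barrier, counted from the separated molecules, by 4.8 kcal/mol, both in electronic energy in the gas phase.

The remaining column on the board belongs to ωB97X-D/def2-SVP. Its single points on the saddle point come out as a barrier in electronic energy above the separated molecules at ωB97X-D/def2-SVP//B3LYP-D3(BJ)/def2-SVP in the gas phase that comes to 8.5 kcal/mol. For the whole step we enter a -101.3 kcal/mol reaction energy in electronic energy between the separate, relaxed molecules of the two sides at ωB97X-D/def2-SVP//B3LYP-D3(BJ)/def2-SVP in the gas phase. Set against B3LYP-D3(BJ)/def2-SVP, ωB97X-D/def2-SVP//B3LYP-D3(BJ)/def2-SVP raises the barrier, counted from the separated molecules, by 2.2 kcal/mol, both in electronic energy in the gas phase.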